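The forecaster saw the structures of this step and the bonds that change, and it saw no number from the calculation. The step as drawn runs `c1cc2c(cc1)[nH]c(NC(=N/[H])/N=C/[c:10]1c3cccc[c:3]3[cH:2][cH:8][c:5]1[O:12][C:4]([CH:1]=[CH2:9])(C)C)n2>>c12c(cccc1)[nH]c(NC(=N/[H])/N=C/[C:10]1[C:5](=[O:12])[C@@H:8]([CH2:9][CH:1]=[C:4](C)C)[CH:2]=[c:3]3ccccc3=1)n2`. O12 joins ring carbon C5 to C4, which bears two methyl groups and the vinyl carbons C1 and C9. The ring neighbours of C5 are C10, which carries the imine side chain, and C8, which carries a hydrogen. C4-O12 breaks and C9-C8 forms. In the product O12-C5 becomes a double bond, C1-C4 rises to a double bond and C9-C1 becomes single. The drawing shows a Claisen rearrangement of an allyl aryl ether.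

The forecaster reasoned that a bond to C8 would give a dienone with an ortho-quinoid pattern in the fused benzo ring. It reasoned that both rings would pay for this, and that the transition state should feel much of that penalty. The two methyl groups on C4 should weaken the carbon-oxygen bond and bring the barrier down. The forecaster concluded that the penalty at C8 would outweigh the help of the methyl groups. It expected only small relief from conjugation with the imine side chain. On the geometry, the tertiary carbon was thought to favour a dissociative transition state with substantial cleavage of C4-O12. The forecaster inferred that a strongly uphill step should have a late transition state with the forming bond somewhat advanced. It also judged that C8 would be a poorly nucleophilic site, which would hold the forming bond back.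

A neural network potential named OrbMol v2 yielded the energies and coordinates. In the following, gas-phase electronic energy is meant, counted from the minimum at the start of the path. The energy of the step as a whole comes out as a reaction energy of 18.3 kcal/mol between the two end minima. For the climb itself the calculation yields a barrier of 35.9 kcal/mol. The blind guess of 37.0 kcal/mol for the barrier came out 1.1 kcal/mol too high. A single starting conformer underlies the barrier.

Now the geometry and the bonds. The bond orders are of Wiberg's kind, from GFN2-xTB. The new bond shows C9-C8 measuring 1.58 Å at the product end beside C9-C8 at 2.16 Å at the transition state. The forecast of 2.25 Å for C9-C8 proved 0.09 Å too long. The saddle point carries a C9-C8 bond order of 0.34. On the ring side stand a C5-C8 bond order of 1.11, a C8-C2 bond order of 1.36 and a C2-C3 bond order of 1.38. Around the oxygen the same structure has an O12-C5 bond order of 1.52 and a C5-C10 bond order of 1.17. The allyl unit shows a C1-C4 bond order of 1.45 and a C9-C1 bond order of 1.44. The breaking bond comes with a C4-O12 bond order of 0.17. Its two lengths are a C4-O12 distance of 1.46 Å at the reactant end and a C4-O12 distance of 2.30 Å at the saddle. The forecast of 2.35 Å for C4-O12 was 0.05 Å too long. The potential was fitted to ωB97M-V with def2-TZVPD. The energy of the saddle point was lowered by three tenths of a kcal/mol, a shift fitted to DFT on similar steps.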